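The forecaster pictured a cyclic double hydrogen transfer on seeing the two structures. The reaction is `C[C:6]#[N:8].CC[CH:5](C)[NH2:7]>>C/[CH:6]=[N:8]/[H].[H]/[N:7]=[C:5](/C)CC`, and partner A is `CC[CH:5](C)[NH2:7]`, which bears H7, C5, N7 and H5, and partner B is `C[C:6]#[N:8]`, which bears C6 and N8. As drawn, C5-H5 breaks and N7-H7 breaks on the amine, while C6-H5 forms and N8-H7 forms on the nitrile. Both products are imines, and the six reacting atoms form a ring of six atoms at the transition state.

The forecaster reasoned that such a transfer between closed-shell molecules should be costly, since two strong bonds to hydrogen would have to stretch at once. It reasoned that the cyano carbon would accept a hydride poorly until its pi system had begun to bend. The alkyl groups on the donor carbon were expected to help by stabilising developing positive character, and the forecaster thought that this would not alter the outcome. The forecaster judged that oxidising the amine should cost about what reducing the nitrile returns, so it expected a transition state at the midpoint of the path. For the hydrogen moving from carbon to carbon, the forecaster expected the breaking and the forming bond to be stretched to almost equal lengths, and it thought that the breaking one would be the longer of the two.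

Geometry comes before energy. On the amine side, the optimised structures have C5-H5 at 1.12 Å at the reactant end of the path and C5-H5 at 1.55 Å at the transition state. On this breaking bond, the forecast of 1.42 Å for C5-H5 came out 0.13 Å too short, which counts as a hit. The same hydrogen is then followed to its new carbon, where the saddle point shows C6-H5 at 1.26 Å, against C6-H5 at 1.11 Å at the product end of the path. The blind forecast of 1.38 Å for C6-H5 at the transition state came out 0.12 Å too long, which counts as a hit. The second hydrogen, H7, sits between the two nitrogen atoms, with N7-H7 at 1.17 Å and N8-H7 at 1.43 Å.

How far has each bond come at that point? For what follows, charges are IAO charges and bond orders are Wiberg bond orders in the IAO basis, at B3LYP-D3(BJ)/def2-SVP. For the hydrogen between the carbon atoms, C5-H5 stands at 66% of its change in bond order at the transition state and C6-H5 stands at 64% of its change in bond order. For the hydrogen between the nitrogen atoms, N7-H7 stands at 38% of its change in bond order and N8-H7 stands at 37% of its change in bond order. Across the ring, the four forming and breaking bonds have made 52% of their change in bond order on average. As to the place of the saddle point on the path, the blind forecast that the transition state would be central holds: the transition state is central. Charge also passes between the molecules: partner A has given up 0.26 e of charge at the transition state.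

The remaining question is the height of the saddle point. By convention, energies are given in electronic energy at ωB97M-V/def2-TZVP//B3LYP-D3(BJ)/def2-SVP in the gas phase, unless something else is named, and a barrier is counted from the complex of the two partners. The two ends of the path are separated by a reaction energy in electronic energy between the minima at the two ends of the path at ωB97M-V/def2-TZVP//B3LYP-D3(BJ)/def2-SVP in the gas phase that comes to 10.6 kcal/mol. At this level and between these minima, the reaction is more uphill than the near balance that the forecaster expected. The calculation yields a barrier of 48.4 kcal/mol in electronic energy above the complex of the two partners at ωB97M-V/def2-TZVP//B3LYP-D3(BJ)/def2-SVP in the gas phase. Regarding that climb, the blind forecast of 40.0 kcal/mol for the barrier in electronic energy above the complex of the two partners at ωB97M-V/def2-TZVP//B3LYP-D3(BJ)/def2-SVP in the gas phase came out 8.4 kcal/mol too low.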